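`[CuH:1]<-1(<-[P](C)(C)C)(<-[CH:2](C/N=C2/N(NC(c3ccncc3)=O)C(=O)C(=O)S2)=[CH2:4]1)<-[P](C)(C)C`

Our organic partner is a terminal alkene, C2-C4, held side-on to Cu1, with C2 as its inner carbon and C4 as its end carbon. Its side chain leads to an imine nitrogen on a ring that contains sulfur, nitrogen and two carbonyl groups, and the ring nitrogen carries an acyl hydrazide of a nitrogen-containing aromatic ring. Let us put the whole step on the board: `[CuH:1]<-1(<-[P](C)(C)C)(<-[CH:2](C/N=C2/N(NC(c3ccncc3)=O)C(=O)C(=O)S2)=[CH2:4]1)<-[P](C)(C)C>>[Cu:1](<-[P](C)(C)C)(<-[P](C)(C)C)[CH2:4][CH2:2]C/N=C1\SC(C(N1NC(=O)c1ccncc1)=O)=O`

The step is the shift of a hydride from copper to the inner carbon of a bound alkene. We now read what sits on the metal. At the start Cu1 holds two trimethylphosphine ligands, and Cu1 also holds H1 and the alkene. Both energies and geometries are those of OrbMol v2, a neural network potential; it was trained to reproduce ωB97M-V/def2-TZVPD, and a small network, taught at that level on copper hydride insertions that leave copper on the inner carbon and on like steps at other metals, but on none that leave copper on the end carbon, corrected both geometries and energies. Now we follow the atoms that move. By the drawing, C2-H1 forms, and Cu1-H1 and Cu1-C2 break. At the finish, we see Cu1 attached to C4 as an alkyl copper, with both phosphines still in place, and the former H1 sitting on C2. The ring and the acyl hydrazide appear unchanged on both sides of the drawing.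

The board leaves us some questions. Which carbon takes H1, and who settled that? The drawing set the direction of addition, the calculation did not choose it, and the direction with Cu1 on C2 is not covered here. Does any other part of this molecule get a turn? No other reactive group of the molecule was tried. Which spin state do we assign? The complex was computed as a singlet at all three points.

Now we take the shape at each point. How does Cu1 keep hold of its partners on the way up? At the outset Cu1-H1 is 1.61 Å, at the top 1.62 Å, and Cu1-C2 passes from 2.24 Å at the outset to 2.13 Å at the top. How far along is H1 at the top? C2-H1 is 1.63 Å at the top. What does the alkene do meanwhile? C2-C4 is 1.35 Å at the outset and 1.42 Å at the top. And what can we say of the finish? Bond lengths at the end are left out, as too few were checked.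

That leaves the energies, and we write them beside the drawing. Counting starts at the starting form, in gas-phase electronic energy. The climb to the top costs an activation barrier of 10.3 kcal/mol. One starting conformer underlies the barrier. Then we come down the other side. The step ends 15.9 kcal/mol below its start, which leaves 26.2 kcal/mol for the reverse step. One note stays on the board beside these values. Zero-point energy is left out of the electronic energies, and a hydrogen moves in this step.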